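`CC(C)[C:4]#[N+:8][O-:2].COC[C:9]#[CH:3]>>COC[c:9]1[c:4](C(C)C)[n:8][o:2][cH:3]1`

`CC(C)[C:4]#[N+:8][O-:2].C[C:9]#[CH:3]>>CC(C)[c:4]1[n:8][o:2][cH:3][c:9]1C`

The pair shown is made of two reactions of a single class: from left to right as drawn, a 1,3-dipolar cycloaddition of a nitrile oxide to an alkyne each time.

The single change between the two drawings is the group on C9: a methoxymethyl group in the methoxymethyl member, a methyl group in the methyl member. On the left-hand side of each reaction stand two molecules. One is the nitrile oxide, the same in both members: an isopropyl group on C4, C4 triple-bonded to N8, and N8 joined to O2, with a positive charge on N8 and a negative one on O2. The other is a terminal alkyne, C9 triple-bonded to C3, with the hydrogen on C3. On the right-hand side stands one molecule, a five-membered ring running C4, N8, O2, C3, C9 and back to C4. Two bonds are new: C4-C9 and O2-C3. No bond is gone outright, but the drawing has C4-N8 as a triple bond on the left and a double bond on the right, and C9-C3 likewise; the two formal charges are gone as well. The changed group is attached straight to C9 on both sides, so it sits on an atom whose bonds change: on the alkyne carbon at the left, on the ring carbon next to C4 at the right. In the methoxymethyl member its methylene carbon is the atom bonded to C9, with the oxygen beyond it.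

Reaction energies are ranked with their signs, the more negative being the lower, and not ranked at 1.0 kcal/mol or less apart; right-hand side less left-hand side, taken between the separate, relaxed molecules of the two sides: that is either member's reaction energy; the four numbers rest on the structures optimised at B3LYP-D3(BJ)/def2-SVP, on which the harmonic frequencies are computed at the same level; the four reaction energies are computed at B3LYP-D3(BJ)/def2-SVP for the gas phase; a molecule's zero-point-corrected energy takes in, beside the electronic energy, the energy that its harmonic vibrations keep at absolute zero.

The methoxymethyl member has a reaction energy of -83.3 kcal/mol in electronic energy, the methyl member one of -79.0 kcal/mol: a difference of 4.3 kcal/mol, and the methoxymethyl member lies lower.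

Taken in the zero-point-corrected energy, the reaction energy is -78.2 kcal/mol in the methoxymethyl member's case and -74.0 kcal/mol in the methyl member's: a difference of 4.2 kcal/mol, and the methoxymethyl member lies lower.

The difference, the methyl member's reaction energy less the methoxymethyl member's, is itself a reaction energy: that of a formal exchange, the methyl member's reaction run forwards and the methoxymethyl member's run backwards.

As the kind of energy changes, the methoxymethyl member's reaction energy shifts by +5.1 kcal/mol, the methyl member's by +5.0 kcal/mol; the difference was +4.3 kcal/mol and becomes +4.2 kcal/mol: a change of 0.1 kcal/mol.

For 101 pairs from 82 reactions of the class, 0.2 kcal/mol is the median size of a difference's change, 5.0 kcal/mol that of a reaction energy's shift; in eight pairs out of ten the change is 0.4 kcal/mol or less; a lower member can be named in electronic energy in 61 pairs: in the zero-point-corrected energy the same member is lower in 58, the other in none, and the call is too close in 3; this pair was itself counted.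

If the pair is a new one of this class, take the difference in the zero-point-corrected energy to be its value in electronic energy: within 0.4 kcal/mol of that value eight times out of ten; the ranking is kept in 58 of 61 ranked pairs; single reaction energies are shifted at least twice as much, 5.0 kcal/mol against 0.2 kcal/mol in the median; the 0.4 kcal/mol reflects how the differences scatter, not how accurate the harmonic treatment is.

Held against that rule, this pair's difference changes by 0.1 kcal/mol, within the rule's 0.4 kcal/mol; the ranking is the same both times: the methoxymethyl member lies lower in electronic energy and in the zero-point-corrected energy.

How often such an estimate holds was counted on some computed cases of the class; for further cases it may hold less often.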